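`[N-:3]=[N+:5]=[O:9].COB(OC)[CH:2]=[CH2:8]>>COB(OC)[C@@H:2]1[O:9][N:5]=[N:3][CH2:8]1`

`[N-:3]=[N+:5]=[O:9].CC(C)(C)[CH:2]=[CH2:8]>>CC(C)(C)[C@H:2]1[O:9][N:5]=[N:3][CH2:8]1`

Taken from left to right as drawn, each of the two reactions is a 1,3-dipolar cycloaddition of nitrous oxide to an alkene.

The single change between the two structures is the group on C2: the dimethoxyboryl member has there a boron atom bearing two methoxy groups, and the tert-butyl member has a quaternary carbon bearing three methyl groups. The left-hand side of each reaction holds two separate molecules. One is nitrous oxide, an open chain of N3, N5 and O9, drawn with a negative formal charge on N3 and a positive one on N5. The other is the alkene, in which C2 and the terminal methylene carbon C8 share a double bond. The right-hand side holds one molecule, a ring of five atoms, running C2, O9, N5, N3, C8. Two bonds form in both reactions: O9-C2 and N3-C8. They join the two ends of the chain to the two alkene carbons. C2-C8 drops to a single bond, and O9-N5 drops to a single bond. The formal charges on N3 and N5 are gone from the right-hand side. On the left-hand side the changed group is bonded directly to C2, an atom whose bonds change. On the right-hand side it stands on the same atom, now a ring carbon bonded to O9 and C8.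

Only the medium changes; the reaction energies stay electronic and at B3LYP-D3(BJ)/def2-SVP; in the solvent model no structure is relaxed again: reactants and products stand as optimised in the gas phase; a difference of 1.0 kcal/mol or less is too close to call; above that, the lower reaction energy is the more negative or less positive one; right-hand side less left-hand side, taken between the separate, relaxed molecules of the two sides: that is either member's reaction energy.

In the gas phase, -6.6 kcal/mol is computed as the reaction energy of the dimethoxyboryl member, -10.6 kcal/mol as that of the tert-butyl member, so that the tert-butyl member lies 4.0 kcal/mol lower.

In a conductor-like polarizable continuum model of acetonitrile the reaction energy of the dimethoxyboryl member is -8.0 kcal/mol and that of the tert-butyl member -13.4 kcal/mol: a difference of 5.4 kcal/mol, and the tert-butyl member lies lower.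

The tert-butyl member's reaction energy less the dimethoxyboryl member's equals the energy of an exchange on paper, in which the tert-butyl member's reaction runs forwards and the dimethoxyboryl member's backwards.

The dimethoxyboryl member's reaction energy shifts by -1.4 kcal/mol between the gas phase and the conductor-like model of acetonitrile; the tert-butyl member's shifts by -2.8 kcal/mol: the difference goes from -4.0 kcal/mol to -5.4 kcal/mol, a change of 1.4 kcal/mol.

For this class the count runs over 242 pairs, which draw on 211 reactions: a reaction energy shifts by 1.8 kcal/mol in the median, a difference by 0.6 kcal/mol (sizes only); eight in ten differences change by 1.3 kcal/mol at most; for the 177 pairs that can be ranked in the gas phase, the ranking in the conductor-like model of acetonitrile is the same in 161, reversed in 1 and too close to call in 15; this pair is one of the pairs counted for the class.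

Looking ahead to the next pair of this class, carry the difference in the gas phase over unchanged; eight times out of ten the difference in the conductor-like model of acetonitrile lies within 1.3 kcal/mol of that; in 161 of the 177 ranked pairs the lower member stays the same; for a single reaction energy the median shift is 1.8 kcal/mol: at least twice a difference's 0.6 kcal/mol; the accuracy of the continuum model is not what these counts test.

In this pair the difference changes by 1.4 kcal/mol, outside the rule's 1.3 kcal/mol; in the gas phase as in the conductor-like model of acetonitrile, the lower reaction energy belongs to the tert-butyl member.

How often such an estimate holds was counted on some computed cases of the class; for further cases it may hold less often.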